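On seeing the structures, the forecaster thought of a four-centre rearrangement. It reasoned that a four-membered arrangement of reacting atoms should give poor orbital overlap, and that the barrier should therefore be high.

What do the drawn structures say? The reactant is `C/C=[C:1](C)\[N:6]=[C:2](\C)[NH:7]O`. In it N6 is bonded to C1 and doubly bonded to C2, and C2 carries N7, the nitrogen with the hydroxyl group. The products are `C[C:2]#[N:6]` and `C/C=[C:1](/C)[NH:7]O`. Between the two sides, N7-C1 forms, C1-N6 breaks and N7-C2 breaks. The reacting atoms C1, N6, C2 and N7 make a ring of four atoms at the transition state.

How high did the forecaster expect the barrier to be? The forecaster reasoned that the methyl groups and the alkene should make C1 receptive to the incoming nitrogen (probably a mistake, since methyl groups are electron donors and do not activate an alkene towards a nucleophile), while the hydroxyl group would make N7 a poorer nucleophile. It reasoned that forming the nitrile should pull the barrier down, but that the geometry of the small ring would count for more.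

Where did the forecaster expect N7 to be? The forecaster pictured the migrating nitrogen between the two carbons. It expected N7-C2 to be stretched beyond a normal single bond, and it expected N7-C1 to be only partly formed. The forecaster judged that the nitrogen would sit somewhat closer to C2 than to C1. As to position, the forecaster concluded that the transition state would be central.

What does the saddle point look like? The calculation gives lengths of 1.76 Å for N7-C1 and 2.00 Å for C1-N6 and 1.52 Å for N7-C2 at the transition state. For what comes next, by bond order is meant the Wiberg bond order in the IAO basis, by charge the IAO charge, at B3LYP-D3(BJ)/def2-SVP on the data set's geometries. The calculation gives a bond order of 0.61 for N7-C1 at the transition state, a bond order of 0.43 for C1-N6 and a bond order of 0.84 for N7-C2. The bond that becomes the nitrile shows a bond order of 2.04 for C2-N6.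

How far has each bond come? On the new bond and the bond at C1 that is given up: N7-C1 stands at 56% of its change in bond order, and C1-N6 stands at 60% of its change in bond order. On the other breaking bond: N7-C2 stands at 25% of its change in bond order. Over all three, on average the three forming and breaking bonds stand at 47% of their change in bond order, and the calculation gives a synchronicity of 0.76 at the transition state.

What are the energies? A word on convention: unless something else is named, an energy here is an electronic energy at B3LYP-D3/TZVP in the gas phase, and a barrier is counted from the reactant as the data set optimised it on its own. The RGD1 data set reports no path followed from this saddle point at a DFT level; it assigned the saddle point to this reaction with a trained classifier; the energies, at B3LYP-D3/TZVP, are the set's own, and the bond orders and charges are ours, at B3LYP-D3(BJ)/def2-SVP on the set's geometries. The calculation gives a barrier of 76.2 kcal/mol in electronic energy at B3LYP-D3/TZVP in the gas phase (above the reactant as the data set optimised it on its own). Between the two sides it gives a reaction energy in electronic energy at B3LYP-D3/TZVP in the gas phase (between the molecules of the two sides, each as the data set optimised it on its own) that comes to 8.1 kcal/mol. For the back reaction it gives a reverse barrier in electronic energy at B3LYP-D3/TZVP in the gas phase (above the separate products, each as the data set optimised it on its own) that comes to 68.0 kcal/mol.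

What became of each item? On the barrier: the blind forecast of 42.0 kcal/mol for the barrier in electronic energy at B3LYP-D3/TZVP in the gas phase (above the reactant as the data set optimised it on its own) lies 34.2 kcal/mol under the calculated value. On the forming bond: the blind forecast of 1.95 Å for N7-C1 at the transition state is 0.19 Å longer than the calculated value. On the bond from N7 to the amidine carbon: the forecast of 1.70 Å for N7-C2 is 0.18 Å longer than the calculated value. On the position of the saddle point: the blind forecast that the transition state would be central holds: this is a central transition state.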